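The reaction `C/[N+:3]([O-:2])=[CH:4]/c1ccc(F)cc1.COC[C:6]#[CH:7]>>COC[C:6]1=[CH:7][C@H:4](c2ccc(F)cc2)[N:3](C)[O:2]1` has to make two bonds, C4-C7 and O2-C6, and as drawn it breaks none. As drawn, from left to right, this step is a 1,3-dipolar cycloaddition of a nitrone to an alkyne. In the nitrone `C/[N+:3]([O-:2])=[CH:4]/c1ccc(F)cc1`, N3 carries a formal positive charge and a methyl group, and it is bonded to O2, which carries a formal negative charge. N3 is also joined by a double bond to C4, the carbon that bears the para-fluorophenyl group. In the alkyne `COC[C:6]#[CH:7]`, C6 bears the methoxymethyl group, C7 is the terminal carbon, and a triple bond joins the two. The new bonds link the ends of these two units: O2 goes to C6, and C4 goes to C7. The product `COC[C:6]1=[CH:7][C@H:4](c2ccc(F)cc2)[N:3](C)[O:2]1` has no formal charges and holds a five-membered ring. Read around that ring, the atoms run O2, N3, C4, C7, C6. The methoxymethyl group stands on C6, the para-fluorophenyl group on C4 and the methyl group on N3. C4-N3 drops to a single bond. C7-C6, drawn triple in the alkyne, is drawn double in the ring.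

Three things remain open: where the transition state lies, how far the bonds have come there, and how high it stands. For the numbers, unless something else is named, barriers are counted from the complex of the two partners and given in electronic energy, in the gas phase, at B3LYP-D3(BJ)/def2-SVP. Likewise, bond orders are Wiberg bond orders in the IAO basis and charges are IAO charges.

Where does the transition state lie? The transition state comes at 41% of the stretch of the path in which the bonds change. How far have the bond changes come there? Judged by how far the bond changes have come at the transition state, 33% on average (under 40% early, over 60% late), the transition state is early; the per cent of the stretch says where it lies on the way, which is another measure. How high does it stand? The calculation gives a barrier of 16.9 kcal/mol above the complex of the two partners, in electronic energy at B3LYP-D3(BJ)/def2-SVP in the gas phase. A second treatment of the same saddle point comes to a barrier of 19.2 kcal/mol above the complex of the two partners, in electronic energy at ωB97M-V/def2-TZVP//B3LYP-D3(BJ)/def2-SVP in the gas phase. Across the whole stretch, along the path the bonds change in one stage.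

The atoms to look at next are C4, C7, O2 and C6: at 49% of the stretch of the path in which the bonds change, the electronic energy at B3LYP-D3(BJ)/def2-SVP in the gas phase is 16.0 kcal/mol above the complex of the two partners, with C4-C7 at 2.07 Å (bond order 0.47), O2-C6 at 2.02 Å (0.41). Then, for C4-C7 and O2-C6, at 99% of that stretch the energy is -26.1 kcal/mol, with C4-C7 at 1.56 Å (bond order 0.95), O2-C6 at 1.44 Å (0.98). The point at 99% of that stretch is not the path's end: its energy stands 11.8 kcal/mol above the minimum at the product end of the path. The step has a -37.9 kcal/mol reaction energy between the minima at the two ends of the path, in electronic energy at B3LYP-D3(BJ)/def2-SVP in the gas phase.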